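Look at this reaction with me, and start with the groups on the reacting atoms: `C[N+:1](C)(C)[N-:4][C:2](=[O:3])[c:8]1ccncc1>>C[N:1](C)C.c1c[c:8]([N:4]=[C:2]=[O:3])ccn1`. What sits on N1? Three methyl groups, and N1 carries a formal positive charge. Its neighbour N4 carries a formal negative charge and is bonded to C2, the acyl carbon. C2 holds O3 as its carbonyl oxygen and is joined to C8, a carbon of a six-membered ring with one ring nitrogen. Now turn to the right side. N1 and its three methyl groups stand alone as a separate molecule, and C8 is bonded to N4. Which bonds have to change? C8-N4 forms, C8-C2 and N4-N1 break, and C2-N4 rises to a double bond.

The step drawn here, read from left to right, is a Curtius-type rearrangement of an N-acyl aminimide, the carbon group passing from the acyl carbon to nitrogen as the tertiary amine leaves.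

The saddle point and the minima on both sides were optimised at B3LYP-D3(BJ)/def2-SVP, and every other level you meet here is a single point on those structures. So what is open? How high is the barrier at each level, what is the reaction energy at each, and how far does each barrier stand from the one at the level of the geometry?

Energies are given in electronic energy at B3LYP-D3(BJ)/def2-SVP in the gas phase, unless something else is named, and a barrier is counted from the reactant at its lowest located minimum. Start with the optimised structures themselves, where the calculation gives a barrier in electronic energy above the reactant at its lowest located minimum at B3LYP-D3(BJ)/def2-SVP in the gas phase that comes to 36.7 kcal/mol. Across the two sides you have a reaction energy in electronic energy between the separate, relaxed molecules of the two sides at B3LYP-D3(BJ)/def2-SVP in the gas phase that comes to -18.1 kcal/mol.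

Now take the other levels, one name at a time. What does M06-2X/6-31G(d) give for the saddle point? You read a barrier in electronic energy above the reactant at its lowest located minimum at M06-2X/6-31G(d)//B3LYP-D3(BJ)/def2-SVP in the gas phase that comes to 42.3 kcal/mol. For the two sides there is a reaction energy in electronic energy between the separate, relaxed molecules of the two sides at M06-2X/6-31G(d)//B3LYP-D3(BJ)/def2-SVP in the gas phase that comes to -12.2 kcal/mol. From B3LYP-D3(BJ)/def2-SVP to M06-2X/6-31G(d)//B3LYP-D3(BJ)/def2-SVP the barrier, counted from the reactant at its lowest located minimum, rises by 5.6 kcal/mol; both barriers are in electronic energy in the gas phase.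

Next comes ωB97X-D/def2-TZVP. Here the saddle point stands at a barrier in electronic energy above the reactant at its lowest located minimum at ωB97X-D/def2-TZVP//B3LYP-D3(BJ)/def2-SVP in the gas phase that comes to 38.7 kcal/mol. The two sides come out with a reaction energy in electronic energy between the separate, relaxed molecules of the two sides at ωB97X-D/def2-TZVP//B3LYP-D3(BJ)/def2-SVP in the gas phase that comes to -19.1 kcal/mol. From B3LYP-D3(BJ)/def2-SVP to ωB97X-D/def2-TZVP//B3LYP-D3(BJ)/def2-SVP the barrier, counted from the reactant at its lowest located minimum, rises by 2.0 kcal/mol; both barriers are in electronic energy in the gas phase.

Last, what about ωB97M-V/def2-TZVP? The saddle point now stands at a barrier in electronic energy above the reactant at its lowest located minimum at ωB97M-V/def2-TZVP//B3LYP-D3(BJ)/def2-SVP in the gas phase that comes to 40.5 kcal/mol. The two sides come out with a reaction energy in electronic energy between the separate, relaxed molecules of the two sides at ωB97M-V/def2-TZVP//B3LYP-D3(BJ)/def2-SVP in the gas phase that comes to -15.1 kcal/mol. From B3LYP-D3(BJ)/def2-SVP to ωB97M-V/def2-TZVP//B3LYP-D3(BJ)/def2-SVP the barrier, counted from the reactant at its lowest located minimum, rises by 3.8 kcal/mol; both barriers are in electronic energy in the gas phase.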